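The first thought of anyone who sees only the structures goes to the allyl group on the ether oxygen: `CC(=O)N(C)[c:3]1ccc[c:2]([O:6][CH2:5][CH:4]=[CH2:8])[cH:7]1>>CC(=O)N(C)[C:3]1=CC=C[C:2](=[O:6])[C@@H:7]1[CH2:8][CH:4]=[CH2:5]`. As drawn, from left to right, this step is a Claisen-type [3,3]-sigmatropic rearrangement of an allyl vinyl or allyl aryl ether, sulfide or amine. In the reactant the ether oxygen O6 stands on the ring carbon C2 and carries the allyl chain through C5, and the terminal carbon of that chain is C8. The ring carbon C7 lies between C2 and C3, and C3 carries the nitrogen of an N-methyl acetamide group. As drawn, O6-C5 breaks and C7-C8 forms. In the product C2 carries a carbonyl oxygen, C7 is a saturated carbon bearing the allyl chain through C8, and the double bond of the chain joins C4 and C5.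

The forecaster argued that the arrival at C7 would be hampered by the twisted amide group on the neighbouring C3. That group should raise the barrier above that of an unsubstituted allyl aryl ether. The forecaster judged the electronic effect of the amide nitrogen to be small. The forecaster mistakenly reasoned that a product left as the dienone would add to the barrier too, though an ordinary allyl aryl ether also gives a dienone in this step. On that reasoning, the expected barrier would be that of an ordinary allyl aryl ether plus these two additions. The forecaster expected the breaking O6-C5 bond to be stretched at the transition state, and expected the forming C7-C8 bond to be slightly longer still. The forecaster concluded that the transition state would be central.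

The energies come next, and one convention covers them: unless the sentence names something else, read every energy as electronic energy at ωB97M-V/def2-TZVP on geometries from B3LYP-D3(BJ)/def2-SVP in the gas phase and every barrier as measured from the reactant at its lowest located minimum. The calculation gives a 39.7 kcal/mol barrier above the reactant at its lowest located minimum, in electronic energy at ωB97M-V/def2-TZVP//B3LYP-D3(BJ)/def2-SVP in the gas phase. The blind forecast of 34.0 kcal/mol for the barrier in electronic energy above the reactant at its lowest located minimum at ωB97M-V/def2-TZVP//B3LYP-D3(BJ)/def2-SVP in the gas phase came out 5.7 kcal/mol too low. Between the two ends of the step stands a 9.0 kcal/mol reaction energy between the reactant and the product, each at its lowest located minimum, in electronic energy at ωB97M-V/def2-TZVP//B3LYP-D3(BJ)/def2-SVP in the gas phase.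

The geometry of the saddle point comes into view through the two bonds named in the drawing. The path closes with C7-C8 measuring 1.57 Å at the product end of the path, and its saddle point has C7-C8 measuring 2.19 Å at the transition state. The forecast of 2.20 Å for C7-C8 came out 0.01 Å too long, which counts as a hit. For the carbon-oxygen bond the path starts from O6-C5 measuring 1.43 Å at the reactant end of the path and reaches O6-C5 measuring 2.10 Å at the transition state. The forecast of 2.05 Å for O6-C5 came out 0.05 Å too short, which counts as a hit.

Lengths alone leave open how the electrons are shared out, and for that bond orders are Wiberg bond orders in the IAO basis and charges are IAO charges, at B3LYP-D3(BJ)/def2-SVP. The two bonds named in the drawing carry a C7-C8 bond order of 0.37 at the transition state and an O6-C5 bond order of 0.31. Along the chain and the oxygen, the optimised structure has a C2-O6 bond order of 1.44, a C5-C4 bond order of 1.50 and a C4-C8 bond order of 1.43. Inside the ring it has a C7-C2 bond order of 1.18 and a C3-C7 bond order of 1.22.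

On the ether oxygen, the charges are a charge of -0.37 e on O6 at the reactant end of the path and a charge of -0.45 e on O6 at the transition state. The methylene carbon shows a charge of -0.04 e on C5 at the reactant end of the path and a charge of -0.14 e on C5 at the transition state. The ring carbon of the new bond has a charge of -0.18 e on C7 at the reactant end of the path and a charge of -0.17 e on C7 at the transition state, and its partner has a charge of -0.28 e on C8 at the reactant end of the path and a charge of -0.20 e on C8 at the transition state.

How far has each bond come? The saddle point has a synchronicity of 0.74 at the transition state. Along the path the bonds change in one stage, and along the path C7-C8 lags behind O6-C5. C7-C8 has covered 40% of the way to its product bond order at the transition state, and O6-C5 has covered 67% of the way to its product bond order. The two forming and breaking bonds have made 54% of their change in bond order on average. The blind forecast that the transition state would be central holds: this is a central transition state.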